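`C[S:3]C.CC[C@H:6](C)[Br:7]`

Notes on one step, for later. C6 is a secondary carbon as drawn: it carries a methyl group, an ethyl group, a hydrogen and Br7. S3 sits between two methyl groups and is neutral. The whole reaction as drawn is `C[S:3]C.CC[C@H:6](C)[Br:7]>>CC[C@@H:6](C)[S+:3](C)C.[Br-:7]`. The step drawn here, read from left to right, is a bimolecular alkylation of a sulfide by an alkyl halide to a sulfonium salt. Reading the two sides, S3-C6 forms and C6-Br7 breaks. Both partners on the left are neutral, while on the right S3 bears a positive charge and Br7 is a free anion, so charge is separated in this step.

From the structures alone, the forecaster reasoned that this separation of charge would cost energy. It argued that the medium would stabilise the ions. It reasoned that a neutral complex and only partial charges at the transition state would still leave a price to pay. With that in mind it guessed a figure for the barrier. The forecaster expected C6-Br7 to lengthen and C6 to flatten before the sulfur lone pair could engage strongly, so C6-Br7 should change ahead of S3-C6. The forecaster concluded that the transition state would be late because the ions would be much more stable than the partially charged transition state, but this reasoning is mistaken: by Hammond's postulate, more stable products favour an earlier transition state. The forecaster pictured one transition state with no hidden intermediate, so it expected a path in one stage.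

Before any numbers: barriers are counted from the complex of the two partners; unless something else is named they are given in electronic energy, in a conductor-like polarizable continuum model of acetonitrile, at B3LYP-D3(BJ)/ma-def2-SVP (with p functions on hydrogen); the geometries were optimised in that medium too. The bond orders are of Wiberg's kind, in the IAO basis.

Now along the path. For S3-C6 and C6-Br7, at 2% of the stretch of the path in which the bonds change the electronic energy at B3LYP-D3(BJ)/ma-def2-SVP (with p functions on hydrogen) in a conductor-like polarizable continuum model of acetonitrile is 5.3 kcal/mol above the complex of the two partners, with S3-C6 at 3.22 Å (bond order 0.02), C6-Br7 at 2.21 Å (0.81).

Where does the transition state lie? The transition state comes at 47% of the stretch of the path in which the bonds change. The blind forecast that the transition state would be late does not hold: judged by how far the bond changes have come at the transition state, 46% on average (under 40% early, over 60% late), the transition state is central; the per cent of the stretch says where it lies on the way, which is another measure.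

How high is that transition state? The calculation gives a 21.4 kcal/mol barrier in electronic energy above the complex of the two partners at ωB97M-V/def2-TZVP//B3LYP-D3(BJ)/ma-def2-SVP (with p functions on hydrogen) in a conductor-like polarizable continuum model of acetonitrile. The path itself carries a 15.0 kcal/mol barrier in electronic energy above the complex of the two partners at B3LYP-D3(BJ)/ma-def2-SVP (with p functions on hydrogen) in a conductor-like polarizable continuum model of acetonitrile. The blind forecast of 23.0 kcal/mol for the barrier in electronic energy above the complex of the two partners at B3LYP-D3(BJ)/ma-def2-SVP (with p functions on hydrogen) in a conductor-like polarizable continuum model of acetonitrile lies 8.0 kcal/mol over the calculated value.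

Do S3-C6 and C6-Br7 change together or one after the other? C6-Br7 is half changed at 38% of the stretch of the path in which the bonds change, and S3-C6 is half changed at 62% of that stretch. On the sequence, the blind forecast that C6-Br7 would change before S3-C6 along the path holds: along the path C6-Br7 changes before S3-C6. As for the shape of the path, the forecast that the path would run in one stage holds: the path runs in one stage.

Once more S3-C6 and C6-Br7: at 76% of the stretch of the path in which the bonds change the electronic energy at B3LYP-D3(BJ)/ma-def2-SVP (with p functions on hydrogen) in a conductor-like polarizable continuum model of acetonitrile is 9.4 kcal/mol above the complex of the two partners, with S3-C6 at 2.34 Å (bond order 0.63), C6-Br7 at 3.03 Å (0.08).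

The point at 76% of that stretch is not the path's end: its energy stands 17.7 kcal/mol above the minimum at the product end of the path. The step has a -8.3 kcal/mol reaction energy in electronic energy between the minima at the two ends of the path at B3LYP-D3(BJ)/ma-def2-SVP (with p functions on hydrogen) in a conductor-like polarizable continuum model of acetonitrile.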